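In the reaction as drawn, `CC(C)C[C:2](=[CH2:9])[CH-:6][N+:4]#[C:8]C>>CC(C)C[C:2]1=[CH:6][N:4]=[C:8](C)[CH2:9]1`, a methyl group sits on C8, an isobutyl group sits on C2, and C6 carries a single hydrogen. The step drawn here, read from left to right, is a 1,5-electrocyclisation of a C-vinyl nitrile ylide. The reactant `[CH2:9]=[C:2]([CH-:6][N+:4]#[C:8]C)CC(C)C` is one open-chain molecule, and its reacting atoms run in the order C9, C2, C6, N4, C8. C9 is the methylene end of the chain, joined by a double bond to C2. C2 carries no hydrogen: its three neighbours are C9, C6 and the methylene carbon of the isobutyl group, whose branch point is the next carbon out, outside the reacting atoms. C6 bears the formal negative charge and stands next to N4, which bears the formal positive charge. N4 is bonded to C6 and, by a triple bond, to C8, and it has no other substituent. C8 carries the methyl group and no hydrogen, and it is the opposite end of the chain from C9. Across this chain, C8-C9 forms, the one new bond between atoms that are unbonded in the reactant. C2-C9 drops to a single bond and C6-C2 rises to a double bond. C8-N4, a triple bond in the reactant, is drawn as a double bond in the product, and C6-N4 is drawn single on both sides. No hydrogen changes its atom in this step. The product `C[C:8]1=[N:4][CH:6]=[C:2](CC(C)C)[CH2:9]1` is free of formal charges and has a five-membered ring of C2, C6, N4, C8 and C9, in which C9 is a ring methylene between C2 and C8. Electronic energies in the gas phase, barriers from the reactant at its lowest located minimum; both levels on geometries from B3LYP-D3(BJ)/def2-SVP. From M06-2X/def2-TZVP to ωB97M-V/def2-TZVP this step's barrier goes from 13.2 kcal/mol to 10.2 kcal/mol: by -3.0 kcal/mol. That move has a median of -2.8 kcal/mol in its class (39 steps computed alike) and runs from -3.2 kcal/mol to -2.6 kcal/mol in eight of ten: this step lies inside that span. In eight of ten or more of these steps the class's median, added to the barrier at M06-2X/def2-TZVP, gave the barrier at ωB97M-V/def2-TZVP to within 0.4 kcal/mol: on a next step of the class computed alike allow for that much. On this step itself 13.2 kcal/mol with the median added gives 10.4 kcal/mol, 0.2 kcal/mol from the 10.2 kcal/mol at ωB97M-V/def2-TZVP: within that allowance; with nothing added the two barriers lie 3.0 kcal/mol apart; this step is itself among the 39 steps counted.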